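Start with what sits on the reacting atoms in `CO[B:5](OC)[CH2:2]/[CH:1]=[CH:4]/C(F)(F)F>>CO[B:5](OC)[C@H:4](C(F)(F)F)[CH:1]=[CH2:2]`. Boron B5 carries two methoxy groups and is bonded to C2, a methylene end. C1 is the middle carbon of the allyl unit, and C4 at the other end bears the trifluoromethyl group. In the product, B5 sits on C4 beside that same trifluoromethyl group, and C1 and C2 make up a terminal vinyl group. As drawn, from left to right, this step is a 1,3-borotropic shift of an allylboron compound. The B5-C2 bond breaks and the B5-C4 bond forms, while C1-C4 drops to a single bond and C2-C1 rises to a double bond.

The forecaster reasoned that the oxygen lone pairs of the methoxy groups would feed the empty boron p orbital and blunt its Lewis acidity. It reasoned that the migration would rely on that orbital accepting electrons from the alkene, so boron should move reluctantly. The trifluoromethyl group was expected to pull electron density out of the alkene and make it a poorer donor to boron. Both effects should make the shift harder. For the two ends of the step, the forecaster reasoned that trading the internal alkene for a terminal vinyl group would cost energy. Boron and the trifluoromethyl group on one carbon were expected to be a bad pairing, so the product should be the less stable side.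

How high is the climb? The level is ωB97M-V/def2-TZVP//B3LYP-D3(BJ)/def2-SVP in the gas phase and the energies are given in electronic energy, unless something else is named; a barrier is counted from the reactant at its lowest located minimum. The calculation finds a 40.8 kcal/mol barrier in electronic energy above the reactant at its lowest located minimum at ωB97M-V/def2-TZVP//B3LYP-D3(BJ)/def2-SVP in the gas phase for this shift. The blind forecast of 34.0 kcal/mol for the barrier in electronic energy above the reactant at its lowest located minimum at ωB97M-V/def2-TZVP//B3LYP-D3(BJ)/def2-SVP in the gas phase was 6.8 kcal/mol too low.

Now the kind of energy. Zero-point energy is the vibrational energy that a molecule keeps even in its lowest state. Counted that way, the step has a 39.7 kcal/mol barrier in electronic energy with zero-point energy above the reactant at its lowest located minimum at ωB97M-V/def2-TZVP//B3LYP-D3(BJ)/def2-SVP in the gas phase. Enthalpy brings a 39.1 kcal/mol barrier in enthalpy above the reactant at its lowest located minimum at ωB97M-V/def2-TZVP//B3LYP-D3(BJ)/def2-SVP in the gas phase. Free energy brings a 42.0 kcal/mol barrier in free energy (harmonic, 1 atm) above the reactant at its lowest located minimum at ωB97M-V/def2-TZVP//B3LYP-D3(BJ)/def2-SVP in the gas phase. Its partner in the other standard state is a 42.0 kcal/mol barrier in free energy (harmonic, 1 M) above the reactant at its lowest located minimum at ωB97M-V/def2-TZVP//B3LYP-D3(BJ)/def2-SVP in the gas phase. With the low modes treated apart, the step has a 40.9 kcal/mol barrier in free energy (low modes after Grimme, 1 atm) above the reactant at its lowest located minimum at ωB97M-V/def2-TZVP//B3LYP-D3(BJ)/def2-SVP in the gas phase. The matching figure for the other standard state is a 40.9 kcal/mol barrier in free energy (low modes after Grimme, 1 M) above the reactant at its lowest located minimum at ωB97M-V/def2-TZVP//B3LYP-D3(BJ)/def2-SVP in the gas phase.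

Next, keep the structures and change the method. On the geometries optimised at B3LYP-D3(BJ)/def2-SVP, the saddle point's and those of the minima on both sides, the barrier in electronic energy above the reactant at its lowest located minimum in the gas phase comes to 41.7 kcal/mol at B3LYP-D3(BJ)/def2-SVP, 44.6 kcal/mol at B3LYP-D3(BJ)/def2-TZVP, 37.4 kcal/mol at PBE0-D3(BJ)/def2-SVP, 42.3 kcal/mol at ωB97X-D/6-311+G(d,p) and 40.8 kcal/mol at ωB97M-V/def2-TZVP. In electronic energy in the gas phase, the change from B3LYP-D3(BJ)/def2-SVP to B3LYP-D3(BJ)/def2-TZVP//B3LYP-D3(BJ)/def2-SVP raises the barrier, counted from the reactant at its lowest located minimum, by 2.9 kcal/mol. In electronic energy in the gas phase, the change from B3LYP-D3(BJ)/def2-SVP to PBE0-D3(BJ)/def2-SVP//B3LYP-D3(BJ)/def2-SVP lowers the barrier, counted from the reactant at its lowest located minimum, by 4.2 kcal/mol. In electronic energy in the gas phase, the change from B3LYP-D3(BJ)/def2-SVP to ωB97X-D/6-311+G(d,p)//B3LYP-D3(BJ)/def2-SVP moves the barrier, counted from the reactant at its lowest located minimum, by 0.6 kcal/mol, which counts as about the same.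

Solvent models come last. Going from the gas phase to a conductor-like polarizable continuum model of acetonitrile at B3LYP-D3(BJ)/def2-SVP, in electronic energy, lowers the barrier, counted from the reactant at its lowest located minimum, by 1.4 kcal/mol. Going from the gas phase to the SMD (solvation model based on density) continuum model of acetonitrile at B3LYP-D3(BJ)/def2-SVP, in electronic energy, lowers the barrier, counted from the reactant at its lowest located minimum, by 1.2 kcal/mol. Going from the gas phase to a conductor-like polarizable continuum model of toluene at B3LYP-D3(BJ)/def2-SVP, in electronic energy, moves the barrier, counted from the reactant at its lowest located minimum, by 0.7 kcal/mol, which counts as about the same. Going from the gas phase to the SMD (solvation model based on density) continuum model of toluene at B3LYP-D3(BJ)/def2-SVP, in electronic energy, moves the barrier, counted from the reactant at its lowest located minimum, by 0.2 kcal/mol, which counts as about the same.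

Where does the step lead? The path ends with a 0.9 kcal/mol reaction energy in electronic energy between the minima at the two ends of the path at ωB97M-V/def2-TZVP//B3LYP-D3(BJ)/def2-SVP in the gas phase. The same path carries a 0.1 kcal/mol reaction energy in electronic energy between the minima at the two ends of the path at B3LYP-D3(BJ)/def2-SVP in the gas phase. The two sides have a 0.4 kcal/mol reaction energy in electronic energy between the separate, relaxed molecules of the two sides at ωB97M-V/def2-TZVP//B3LYP-D3(BJ)/def2-SVP in the gas phase. The blind forecast of 3.0 kcal/mol for the reaction energy in electronic energy between the separate, relaxed molecules of the two sides at ωB97M-V/def2-TZVP//B3LYP-D3(BJ)/def2-SVP in the gas phase was 2.6 kcal/mol too high.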